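`C/[N+:4]([O-:1])=[CH:7]/C1CC1.C[C:2]#[C:8]CC#N`

Which alkyne carbon ends up bonded to O1, the one with the methyl group or the one with the cyanomethyl arm?

Start with what is drawn. The first molecule is `C/[N+:4]([O-:1])=[CH:7]/C1CC1`. N4 carries a methyl group, a formal plus charge and a double bond to C7, and O1 on N4 carries a formal minus charge. C7 holds the cyclopropyl ring. The second molecule is `C[C:2]#[C:8]CC#N`. C2 and C8 are the two ends of the triple bond: C2 has a methyl group, and C8 has a methylene that leads on to the cyano group. O1 and C7 are the two atoms that have to reach the alkyne, and the alkyne can take them in two ways.

Path 2 is drawn as `C/[N+:4]([O-:1])=[CH:7]/C1CC1.C[C:2]#[C:8]CC#N>>C[N:4]1[O:1][C:2](C)=[C:8](CC#N)[C@H:7]1C1CC1`. Here C7-C8 forms and O1-C2 forms. The product is `C[C:2]1=[C:8](CC#N)[C@@H:7](C2CC2)[N:4](C)[O:1]1`, a ring of five atoms: O1, N4, C7 and both alkyne carbons. The methyl group sits on the ring carbon bonded to O1, and the cyanomethyl arm sits on the ring carbon bonded to C7.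

Path 1 swaps the pairs: C7-C2 forms and O1-C8 forms. That gives `C[C:2]1=[C:8](CC#N)[O:1][N:4](C)[C@H:7]1C1CC1`, with the cyanomethyl arm now on the ring carbon bonded to O1. On both paths C7-N4 drops to a single bond, and C2-C8 goes from triple to double.

Open questions for later me: how high is each barrier? Which path comes out ahead? Do the transition states differ in anything beyond the energy? And how do the two products compare?

Conventions before any numbers: bond orders are Wiberg bond orders in the IAO basis and charges are IAO charges, at B3LYP-D3(BJ)/def2-SVP. Each transition state has the reacting atoms in a ring of five atoms. As for position on the path, the transition state is early in both paths.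

For the energies, the level is ωB97M-V/def2-TZVP//B3LYP-D3(BJ)/def2-SVP in the gas phase, the energies are given in electronic energy and a barrier is counted from the separated molecules, unless something else is named. Now the two saddle points side by side: going from path 2 to path 1 raises the barrier in electronic energy above the separated molecules at ωB97M-V/def2-TZVP//B3LYP-D3(BJ)/def2-SVP in the gas phase by 1.7 kcal/mol, from 11.1 kcal/mol to 12.8 kcal/mol. The verdict on the barriers: path 2 is favoured over path 1, of the paths computed.

What do the two transition states share? The two paths are about the same in the mean share of their change in bond order that the two forming bonds have made, the charge on C7, the charge on O1 and the synchronicity, all at the transition state.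

Where do they part? Look at the alkyne carbons. On path 2, C8 is the carbon that bonds to C7, and C2 is the one that bonds to O1. Path 2 has C8 with a charge of -0.15 e at the transition state of path 2 and C2 with a charge of 0.03 e. On path 1 the roles swap: C2 bonds to C7, and C8 bonds to O1. Path 1 has C2 with a charge of -0.09 e at the transition state of path 1 and C8 with a charge of -0.01 e.

Now the products. The reaction energy in electronic energy between the separate, relaxed molecules of the two sides at ωB97M-V/def2-TZVP//B3LYP-D3(BJ)/def2-SVP in the gas phase on path 1, -50.0 kcal/mol, is higher than that on path 2, -52.8 kcal/mol.

And the gap at the level used for the geometries? The barrier in electronic energy above the separated molecules at B3LYP-D3(BJ)/def2-SVP in the gas phase on path 1, 8.2 kcal/mol, is higher than that on path 2, 6.6 kcal/mol.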